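`[H]/N=[C:9](/N)[NH:1][N:2]=[C:5](C)C`

C9-N2 has to be made and N1-C9 has to be broken: find both in this reaction, `[H]/N=[C:9](/N)[NH:1][N:2]=[C:5](C)C>>[H]/N=[C:9](/N)[N+:2](=[C:5](C)C)[NH-:1]`. A carbon-nitrogen bond forms and a carbon-nitrogen bond breaks: this step and the other members of its class, steps that start from one molecule, taken from two public data sets and computed anew, share this pattern of bonds. Of a structure only the changing bonds, and which of them have an atom in common, decide on membership; 9 non-hydrogen atoms is the largest member's size. Start on the left of the arrow. You have one neutral molecule without a ring. C9 is a carbon with three nitrogens on it: an imino group, an amino group and N1. N1 carries one hydrogen and links C9 to N2. N2 has no hydrogen and stands in a double bond to C5, and C5 bears two methyl groups. Which atoms take part in the exchange? C9 is the carbon at both changing bonds, and N1 and N2 are its old and new neighbours. What do you have to do to the drawing? Erase N1-C9 and draw C9-N2. Now count the bonds at each nitrogen: N1 has lost one and N2 has gained one. What is new in the product? C9-N2 is the new bond, and C9 again has three nitrogens on it. N2 now bears C9, N1 and C5, along with a formal positive charge. N1 is now a terminal nitrogen with one hydrogen and a formal negative charge, right beside N2. In this class one molecule passes through the saddle point; its barriers here are measured from the minimum at the reactant end of the path, at B3LYP-D3(BJ)/def2-SVP, on that level's own geometries and harmonic frequencies, the gas ideal at 1 atm, 298.15 K. From electronic to Gibbs free energy a barrier adds three changes: zero-point energy, thermal enthalpy, and entropy times minus the temperature. In free energy the barrier of this step reads 63.5 kcal/mol, in electronic energy 65.7 kcal/mol: they differ by the correction, -2.2 kcal/mol. 49 of this class's steps give a median correction of -1.8 kcal/mol; their middle four fifths span -3.2 kcal/mol to -1.0 kcal/mol; the step told here lies inside that range. With 1.8 kcal/mol taken off, the electronic barrier met the barrier in free energy within 1.4 kcal/mol in at least four of five counted steps; the same serves for a further step of the class. Tried on this step: 65.7 kcal/mol with 1.8 kcal/mol taken off comes to 63.9 kcal/mol; the calculation gives 63.5 kcal/mol: 0.4 kcal/mol off, inside the margin.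

How often such an estimate holds was counted on some computed cases of the class; for further cases it may hold less often.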